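What do the structures of this step show at its reacting atoms, and what margin belongs on a further step of its class?

In the reactant `COc1cccc([C:6]([CH:3]=[CH2:8])=[N+:1]=[N-:2])c1`, C6 carries three groups: a phenyl ring with a methoxy group meta to C6, a vinyl group made up of C3 and C8, and a diazo group made up of N1 and N2. N1 bears a formal positive charge and N2 a formal negative charge, C3 carries one hydrogen, and C8 is a methylene end with two hydrogens. The product `COc1cccc([C:6]2=[CH:3][CH2:8][N:2]=[N:1]2)c1` holds a five-membered ring with two neighbouring nitrogens.

The step drawn here, read from left to right, is a 1,5-electrocyclisation of a vinyldiazo compound to a 3H-pyrazole.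

The methylene end C8 and the terminal nitrogen N2 are the atoms that link up. C8-N2 is the new bond, and the drawing has no bond that breaks. C8-C3 and C6-N1 drop to single bonds, and C3-C6 rises to a double bond. On the product side, the formal charges on N1 and N2 are gone. The phenyl ring stands on C6, at one end of the C3-C6 double bond, and C3 at the other end carries its one hydrogen. C8 is a ring methylene bonded to N2.

The geometries come from B3LYP-D3(BJ)/def2-SVP and stay the same at both levels; the comparison is of electronic energies in the gas phase; reaction energies are differences between the reactant and the product, each at its lowest located minimum.

This step's reaction energy is -12.1 kcal/mol at M06-2X/def2-TZVP and -15.6 kcal/mol at ωB97M-V/def2-TZVP; the shift is -3.5 kcal/mol.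

Over 97 counted steps of this class, shifts run from -4.5 kcal/mol to -3.5 kcal/mol in eight cases of ten, with a median of -3.8 kcal/mol; this step is among those counted and lies at the upper end of that span.

As to a further step of the class, the estimate of the reaction energy at ωB97M-V/def2-TZVP is the value at M06-2X/def2-TZVP less 3.8 kcal/mol, with a margin of 0.7 kcal/mol, as far as that span reaches from the median; such a margin covers the move from one level to the other and says nothing of the error left at the second.

For this step the rule yields -12.1 kcal/mol less 3.8 kcal/mol, that is -15.9 kcal/mol, where ωB97M-V/def2-TZVP gives -15.6 kcal/mol; the difference, 0.3 kcal/mol, is inside the margin.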